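Note to self, groups at the reacting atoms, straight off the drawing of this one step: `C[N:8]([C:9](N)=O)[CH2:1]N>>C/[N:8]=[CH:1]\N.N[CH:9]=O`. By its class are meant the steps of two public data sets, computed anew, that share its pattern of bonds formed, broken and changed in order between the same elements. The reactant is a urea. C9 is its carbonyl carbon, and it bears the doubly bonded oxygen, a free amino group and N8. N8 is the substituted urea nitrogen: it bears a methyl group, C9 and C1, which makes three bonds to carbon and leaves it with no hydrogen. C1 is a methylene carbon between two nitrogens, with N8 on one side and a free amino group on the other. H1 is one of its two hydrogens. The reacting atoms are therefore C1, N8, C9 and H1. No atom carries a formal charge in any of the three molecules as drawn.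

One molecule gives two here. Two bonds break: C1-H1 breaks, and N8-C9 breaks. One bond forms: C9-H1 forms. C1-N8 rises to a double bond. At the saddle point the reacting atoms form a ring of four atoms, running C1, N8, C9, H1 and back to C1. The methyl group, both amino groups, the carbonyl oxygen and the second hydrogen on C1 keep their attachments as drawn.

The first product, `C/[N:8]=[CH:1]\N`, is a formamidine: N8 now bears the methyl group and C1, and C1 bears its amino group and one hydrogen. The second, `N[CH:9]=O`, is formamide: C9 now bears the former H1 where N8 stood, next to its oxygen and its amino group.

The geometries come from B3LYP-D3(BJ)/def2-SVP; the barriers, electronic energies in the gas phase, count from the minimum at the reactant end of the path. Between M06-2X/def2-TZVP and ωB97M-V/def2-TZVP this step's barrier moves by -0.9 kcal/mol: from 81.5 kcal/mol to 80.6 kcal/mol. Over 86 steps of the class, computed alike, that change has a median of -1.1 kcal/mol; its middle eight tenths run from -2.0 kcal/mol to -0.3 kcal/mol: this step lies inside that span. What to allow for on a next step of this class computed alike: 0.9 kcal/mol around the barrier at M06-2X/def2-TZVP with the class's median added, as in eight of ten or more of these steps. This step's own sum, 80.4 kcal/mol, misses its barrier at ωB97M-V/def2-TZVP by 0.2 kcal/mol: within the allowance; with nothing added the two barriers lie 0.9 kcal/mol apart; this step is itself among the 86 steps counted.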